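`[CH2:3]=[N+:8]=[N-:1].CC(C)[C:9](C)=[CH2:2]`

Student: When diazomethane adds to this branched alkene, what happens to the bonds on the way to the ring, and how high is the hill?

Begin with the bonds. C3-C2 forms and N1-C9 forms. These are the two bonds that join the partners. The first partner is `[CH2:3]=[N+:8]=[N-:1]`, a chain of three atoms in which the methylene carbon C3 is tied to the central nitrogen N8, and N8 to the terminal nitrogen N1. N8 is drawn with a positive formal charge and N1 with a negative one. The other partner is `CC(C)[C:9](C)=[CH2:2]`. Its double bond runs from the methylene carbon C2 to C9, and C9 also carries a methyl group and an isopropyl group.

Now look at the product, `CC(C)[C@@:9]1(C)[N:1]=[N:8][CH2:3][CH2:2]1`. C3 has been joined to C2 and N1 to C9, so a ring has closed. Walk around it: C9, N1, N8, C3, C2 and back to C9. That is a ring of five atoms. Inside it, C2-C9 drops to a single bond and C3-N8 drops to a single bond. The formal charges of the starting chain are gone, and C9 now has four different neighbours, so it is a stereocentre.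

That much comes from the drawings. Several questions stay open. Does the path pass through one stage or through several? Where on it does the transition state lie? How far apart are the ends of the two partners at the start of the bond changes, and how long are the two new bonds at the end? And how high is the barrier?

Two conventions are needed along the way. For the energies, the level is B3LYP-D3(BJ)/def2-SVP in the gas phase and the energies are given in electronic energy, unless something else is named; a barrier is counted from the complex of the two partners. For the bonds, the bond orders are of Wiberg's kind, in the IAO basis.

Take the number of stages to begin with: the path has a single stage. There is then one saddle point to find, and in it the reacting atoms form a ring of five atoms.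

Now follow the path from the reactant end. The things to watch are the two gaps, from C3 to C2 and from N1 to C9, and the energy that goes with them. In the calculation, at 3% of the stretch of the path in which the bonds change the electronic energy at B3LYP-D3(BJ)/def2-SVP in the gas phase is 10.1 kcal/mol above the complex of the two partners, with C3-C2 at 2.65 Å (bond order 0.07), N1-C9 at 2.62 Å (0.05).

Next, look for the top. According to the computed path, the transition state lies at 35% of the stretch of the path in which the bonds change. As for its character, judged by how far the bond changes have come, the transition state is early. The height of that saddle point is a barrier in electronic energy above the complex of the two partners at B3LYP-D3(BJ)/def2-SVP in the gas phase that comes to 18.4 kcal/mol. A single-point energy on the same geometry yields a barrier in electronic energy above the complex of the two partners at ωB97M-V/def2-TZVP//B3LYP-D3(BJ)/def2-SVP in the gas phase that comes to 20.9 kcal/mol.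

You may also ask when each new bond reaches its midpoint. For the carbon-carbon bond, C3-C2 is half changed at 44% of the stretch of the path in which the bonds change. For the bond from nitrogen to carbon, N1-C9 is half changed at 52% of that stretch.

Finally go to the product end and look at the same two distances once more, now as bonds of the ring. The optimised path shows that at 96% of the stretch of the path in which the bonds change the electronic energy at B3LYP-D3(BJ)/def2-SVP in the gas phase is 22.0 kcal/mol below the complex of the two partners, with C3-C2 at 1.56 Å (bond order 0.98), N1-C9 at 1.71 Å (0.84).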